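An acetyl group and a methyl group sit on the amide nitrogen of `CC(=O)N(C)[CH2:7][CH2:2][S@:3](C)=[O:5]`, and the third substituent on that nitrogen is a two-carbon chain. The chain carbon bonded to nitrogen is C7; the chain carbon bonded to sulfur is C2. Both are drawn as methylene carbons, each with two hydrogens, and one of the hydrogens on C7 is called H7 here. The sulfur, S3, is the sulfoxide centre: it bears C2, a methyl group and the oxygen O5, which is drawn doubly bonded to it, and its configuration is marked in the drawing. The reaction as drawn is `CC(=O)N(C)[CH2:7][CH2:2][S@:3](C)=[O:5]>>CC(=O)N(C)[CH:7]=[CH2:2].C[S:3][OH:5]`. As drawn, from left to right, this step is a sulfoxide syn elimination. One molecule stands on the left and two stand on the right, with no formal charge on any of them. Five bonds between named atoms change. Two bonds break: H7-C7 and C2-S3. One bond forms: H7-O5. The fourth, C7-C2, rises to a double bond, and the fifth, S3-O5, drops to a single bond. The atoms named in these changes form one connected stretch of the reactant: H7, C7, C2, S3 and O5, in that sequence along its bonds. The acetyl group, the methyl group on nitrogen and the methyl group on sulfur appear unchanged on the right. What is new in `[CH2:2]=[CH:7]N(C)C(C)=O` is a vinyl group on the amide nitrogen: C7 now bears the nitrogen, one hydrogen and the double bond to C2, and C2 is a methylene end. What is new in `C[S:3][OH:5]`, methanesulfenic acid, is the hydrogen on oxygen: O5 bears S3 and the former H7, S3 bears O5 and the methyl group, and the mark of configuration is gone. B3LYP-D3(BJ)/def2-SVP for energies, geometries and harmonic frequencies alike, an ideal gas at 298.15 K and 1 atm; in this class one molecule passes through the saddle point, and barriers count from the reactant at its lowest located minimum. A Gibbs free energy of activation adds to the electronic barrier the changes in zero-point energy, thermal enthalpy and, times minus the temperature, entropy. The barrier goes from 29.3 kcal/mol in electronic energy to 24.9 kcal/mol in free energy: by -4.4 kcal/mol. One molecule keeps its translation and nearly all its rotation: the entropy term alone comes to -0.2 kcal/mol. In the 66 reactions counted for this class the median correction is -4.0 kcal/mol, four in five from -4.8 kcal/mol to -3.1 kcal/mol; here it lies inside that range. What to try on a further reaction of the class: take off 4.0 kcal/mol, allow a margin of 0.9 kcal/mol; at least four cases in five stayed inside that. 29.3 kcal/mol less 4.0 kcal/mol leaves 25.3 kcal/mol; computed: 24.9 kcal/mol; the gap, 0.4 kcal/mol, lies inside the margin.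

How often such an estimate holds was counted on some computed cases of the class; for further cases it may hold less often.

This step's electronic barrier is better taken from ωB97M-V/def2-TZVP, which on the same geometries gives 42.4 kcal/mol.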